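Start with the groups on the reacting atoms, as drawn in `[CH2:8]=[S+:9][O-:5].c1ccc([C:3]#[CH:1])nc1>>c1ccc([C:3]2=[CH:1][O:5][S:9][CH2:8]2)nc1`. On the alkyne, C3 carries the pyridine ring at the carbon next to the ring nitrogen, and C1 carries only a hydrogen. C8 is a methylene end, double-bonded to S9. S9 carries the positive formal charge and is joined to the negatively charged O5. Two bonds form, C8-C3 and O5-C1, while C1-C3 drops from a triple to a double bond and C8-S9 drops to a single bond. The product holds a ring of five atoms with the pyridine ring attached.

As drawn, from left to right, this step is a 1,3-dipolar cycloaddition of a sulfine (a thiocarbonyl oxide) to an alkyne.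

What might one foresee from these structures? The forecaster reasoned that the pyridine ring would polarise the alkyne and bring the barrier down from that of a plain alkyne. It reasoned that alkynes would react less readily than alkenes with dipoles. It thought that the dipole would give up part of its charge-separated stabilisation on the way to the transition state. For the reaction energy, the forecaster reasoned that two pi bonds would be traded for two new single bonds. It expected conjugation of the new alkene with the pyridine ring to help. It judged that the weaker sulfur-oxygen bond of the product would trim the gain. It expected a clearly downhill step, short of an extreme one.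

How high is the barrier? Any answer needs a convention: barriers are counted from the separated molecules; unless something else is named they are given in electronic energy, in the gas phase, at ωB97M-V/def2-TZVP//B3LYP-D3(BJ)/def2-SVP. At the transition state the reacting atoms form a ring of five atoms. The calculation arrives at a barrier in electronic energy above the separated molecules at ωB97M-V/def2-TZVP//B3LYP-D3(BJ)/def2-SVP in the gas phase that comes to 20.4 kcal/mol. The blind forecast of 18.0 kcal/mol for the barrier in electronic energy above the separated molecules at ωB97M-V/def2-TZVP//B3LYP-D3(BJ)/def2-SVP in the gas phase came out 2.4 kcal/mol too low.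

What does the kind of energy do to that figure? Zero-point energy brings a barrier in electronic energy with zero-point energy above the separated molecules at ωB97M-V/def2-TZVP//B3LYP-D3(BJ)/def2-SVP in the gas phase that comes to 21.6 kcal/mol. Enthalpy gives a barrier in enthalpy above the separated molecules at ωB97M-V/def2-TZVP//B3LYP-D3(BJ)/def2-SVP in the gas phase that comes to 21.1 kcal/mol. The move to free energy brings a barrier in free energy (harmonic, 1 atm) above the separated molecules at ωB97M-V/def2-TZVP//B3LYP-D3(BJ)/def2-SVP in the gas phase that comes to 33.5 kcal/mol. Treating the low modes after Grimme gives a barrier in free energy (low modes after Grimme, 1 atm) above the separated molecules at ωB97M-V/def2-TZVP//B3LYP-D3(BJ)/def2-SVP in the gas phase that comes to 34.3 kcal/mol. The standard state of a free energy names the reference amount of each molecule, which for dissolved species is a fixed concentration and for a gas a fixed pressure. The molar standard state yields a barrier in free energy (harmonic, 1 M) above the separated molecules at ωB97M-V/def2-TZVP//B3LYP-D3(BJ)/def2-SVP in the gas phase that comes to 31.6 kcal/mol. With the low modes treated after Grimme as well, that state yields a barrier in free energy (low modes after Grimme, 1 M) above the separated molecules at ωB97M-V/def2-TZVP//B3LYP-D3(BJ)/def2-SVP in the gas phase that comes to 32.4 kcal/mol.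

What does the level of theory do, on unchanged geometries? With the saddle point and the minima on both sides kept as optimised at B3LYP-D3(BJ)/def2-SVP, the barrier in electronic energy above the separated molecules in the gas phase comes to 9.9 kcal/mol at B3LYP-D3(BJ)/def2-SVP, 16.4 kcal/mol at B3LYP/6-31G(d), 14.7 kcal/mol at ωB97X-D/def2-SVP, 22.7 kcal/mol at ωB97X-D/def2-TZVP and 20.4 kcal/mol at ωB97M-V/def2-TZVP. Taken in turn, in electronic energy in the gas phase, the change from B3LYP-D3(BJ)/def2-SVP to B3LYP/6-31G(d)//B3LYP-D3(BJ)/def2-SVP raises the barrier, counted from the separated molecules, by 6.5 kcal/mol. Next, in electronic energy in the gas phase, the change from B3LYP-D3(BJ)/def2-SVP to ωB97X-D/def2-SVP//B3LYP-D3(BJ)/def2-SVP raises the barrier, counted from the separated molecules, by 4.8 kcal/mol. Finally, in electronic energy in the gas phase, the change from B3LYP-D3(BJ)/def2-SVP to ωB97X-D/def2-TZVP//B3LYP-D3(BJ)/def2-SVP raises the barrier, counted from the separated molecules, by 12.8 kcal/mol.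

Where does the step lead? The geometry's own level has a -61.6 kcal/mol reaction energy in electronic energy between the minima at the two ends of the path at B3LYP-D3(BJ)/def2-SVP in the gas phase. The path ends with a -50.3 kcal/mol reaction energy in electronic energy between the minima at the two ends of the path at ωB97M-V/def2-TZVP//B3LYP-D3(BJ)/def2-SVP in the gas phase. The step also carries a -55.9 kcal/mol reaction energy in electronic energy between the separate, relaxed molecules of the two sides at ωB97M-V/def2-TZVP//B3LYP-D3(BJ)/def2-SVP in the gas phase. The blind forecast of -35.0 kcal/mol for the reaction energy in electronic energy between the separate, relaxed molecules of the two sides at ωB97M-V/def2-TZVP//B3LYP-D3(BJ)/def2-SVP in the gas phase came out 20.9 kcal/mol too high.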